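Look at this reaction with me: `c1(c(cc(F)c(N2C(C(OC2=O)=C(C)C)=O)c1)Cl)S[C@H]([C:5]#[CH:2])C.[N:9](=[N+:1]=[N-:6])c1ccc(OC)cc1>>[c:5]1([C@@H](Sc2c(Cl)cc(F)c(N3C(C(=C(C)C)OC3=O)=O)c2)C)[cH:2][n:9](-c2ccc(cc2)OC)[n:1][n:6]1`

On seeing these structures the forecaster judged the alkyne to be essentially unactivated. The forecaster was given the drawings, the bonds that change, the method and what was asked, but no number. What should the sulfur do? The forecaster reasoned that it should act only through a mild inductive withdrawal, with one carbon between it and the triple bond. It reasoned that the distant ring and the halogenated arene should have hardly any electronic effect on the reacting atoms. What should the methoxy group on the azide do? The forecaster assumed that it would shift the barrier only slightly.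

Where, then, would the cost lie? The forecaster reasoned that it would lie mainly in bending both the azide and the alkyne, and it expected a barrier typical of such reactions. The forecaster concluded that the purely electronic energy should let dispersion contact between the two aryl partners lower that barrier somewhat.

How should the two new bonds compare? The forecaster reasoned that C5-N6 should be the shorter one at the saddle point, because the aryl-bearing N9 would have to rehybridise while its substituent bent away. It expected the branched substituent on C5 to stretch C5-N6 slightly, but it judged that effect to be the weaker one.

Now read the drawing for yourself. The substrate carries the terminal alkyne, C2 and C5. The anisyl azide offers N9, N1 and N6 in a row, with N9 on its ring. In the product, C2, C5, N6, N1 and N9 make up a new ring, and you can see that C2-N9 and C5-N6 form. In kind, the step is a cycloaddition of an azide to a terminal alkyne that gives the 1,4-triazole.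

So let us turn to the calculation. A neural network potential named OrbMol v2 provided the geometries and energies. The potential was fitted to ωB97M-V/def2-TZVPD. Energies and geometries both include a correction from a small network taught on related steps at the potential's target DFT level. Barriers count from the separated molecules, in gas-phase electronic energy.

What does the whole step release? For that, the computation finds a reaction energy that comes to -75.2 kcal/mol, between the isolated, relaxed molecules of the two sides. And how high is the climb? You are looking at an activation barrier of 19.1 kcal/mol. The blind guess of 17.0 kcal/mol for the barrier lies 2.1 kcal/mol under the calculated value. One starting conformer lies behind the barrier.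

Next, the saddle point itself. GFN2-xTB provided the Wiberg bond orders and the charges. For the forming bonds you read a C2-N9 bond order of 0.25 at the saddle and a C5-N6 bond order of 0.24. Beside them stand a C2-C5 bond order of 2.58 and an N1-N6 bond order of 2.08.

What about distances? For comparison, the finished ring has C2-N9 at 1.35 Å at the product end and a C5-N6 distance of 1.36 Å in the path's last minimum. Now take the saddle point, bond by bond. You find a C2-N9 separation of 2.12 Å at the saddle point. The forecast of 2.24 Å for C2-N9 is 0.12 Å longer than the calculated value. Its partner comes with C5-N6 measuring 2.19 Å in the transition state. The guess of 2.05 Å for C5-N6 is 0.14 Å shorter than the calculated value. So the forecast that C5-N6 would be the shorter of the two new bonds at the saddle point did not hold.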